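Question: for the cycloaddition `F[C:3](=[CH2:1])[CH:7]=[O:5].C1C[CH:6]=[CH:8]1>>F[C:3]1=[CH:7][O:5][C@@H:6]2CC[C@@H:8]2[CH2:1]1`, how high is the barrier, how long are the two new bonds at the saddle point, and where on the path does that saddle point lie?

The forecaster could see the drawn structures, the list of bonds that change, the method and the medium. It could see no energy, no length and no bond order from the calculation. What the structures show is this: partner A is `[CH2:1]=[C:3](F)[CH:7]=[O:5]`, which bears C1, C3, O5 and C7, and partner B is `[CH:6]1=[CH:8]CC1`, which bears C6 and C8. In partner A the methylene carbon C1 is doubly bonded to C3, which carries the fluorine, and C3 is joined to the formyl carbon C7, which is doubly bonded to O5. Partner B is a ring of four carbons with one double bond, C8-C6. C1-C8 forms and O5-C6 forms, so a new ring of six atoms closes, fused to the ring of four. Within that new ring C1-C3 drops to a single bond, C3-C7 rises to a double bond, C7-O5 drops to a single bond and C8-C6 drops to a single bond. The reacting atoms form a ring of six atoms at the transition state, and the arrangement is endo.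

From these structures the forecaster reasoned that the carbonyl group and the fluorine make the four-atom partner poor in electrons. It reasoned that this partner would react through its empty orbital, and that the orbital should have its biggest lobe on the terminal carbon. The forecaster pictured the four-membered alkene as rich in electrons and as made more reactive by its small ring. The carbon-carbon bond was therefore expected to be the more developed of the two at the saddle point. The carbon-oxygen bond was expected to be the longer one, since the forecaster judged oxygen a poorer partner for bonding at that point. The forecaster mistakenly argued that the formyl carbon would have to rehybridise before oxygen could engage; in fact that carbon is trigonal in both reactant and product. For the barrier the forecaster expected a value below that of an ordinary alkene, since the reactive alkene and the orbital pairing should help. The forecaster thought that the reacting atoms would still be remote from their product geometry, so that the saddle point should come early.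

Now the optimised structures. The saddle point is characterised by a single imaginary frequency of 519i cm-1, and in that motion C1-C8 makes up 80% of the stretching of the two forming bonds in the imaginary mode. The carbon-carbon contact comes out as C1-C8 measuring 2.02 Å at the transition state, against C1-C8 measuring 1.53 Å at the product end of the path. The blind forecast of 2.12 Å for C1-C8 at the transition state is 0.10 Å longer than the calculated value and counts as a hit. The carbon-oxygen contact appears as O5-C6 measuring 2.25 Å, and it ends as O5-C6 measuring 1.42 Å at the product end of the path. On this second distance, the blind forecast of 2.45 Å for O5-C6 at the transition state is 0.20 Å longer than the calculated value.

The frontier orbitals of the separate partners can be set side by side: the gap from the HOMO of partner A to the LUMO of partner B at B3LYP-D3(BJ)/def2-SVP, 8.0 eV, is larger than the gap from the HOMO of partner B to the LUMO of partner A at B3LYP-D3(BJ)/def2-SVP, 4.5 eV. The flow of charge at the saddle point is stated under a convention: the bond orders are of Wiberg's kind, in the IAO basis and the charges are IAO charges, at B3LYP-D3(BJ)/def2-SVP. Under it, partner A has taken up 0.18 e of charge at the transition state.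

Next comes the height of the climb, and a convention is needed for that too: unless something else is named, an energy here is an electronic energy at ωB97M-V/def2-TZVP on geometries from B3LYP-D3(BJ)/def2-SVP in the gas phase, and a barrier is counted from the complex of the two partners. The calculation finds a barrier in electronic energy above the complex of the two partners at ωB97M-V/def2-TZVP//B3LYP-D3(BJ)/def2-SVP in the gas phase that comes to 24.4 kcal/mol. As to this height, the blind forecast of 19.0 kcal/mol for the barrier in electronic energy above the complex of the two partners at ωB97M-V/def2-TZVP//B3LYP-D3(BJ)/def2-SVP in the gas phase lies 5.4 kcal/mol under the calculated value. The step ends with a reaction energy in electronic energy between the minima at the two ends of the path at ωB97M-V/def2-TZVP//B3LYP-D3(BJ)/def2-SVP in the gas phase that comes to -31.1 kcal/mol.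

There remains the place of the saddle point on the path, which is read from the bond orders. The computed values are a C1-C8 bond order of 0.47 at the transition state and an O5-C6 bond order of 0.26. By this count, C1-C8 has covered 47% of the way to its product bond order, and O5-C6 has covered 27% of the way to its product bond order. For the pair, the two forming bonds have made 37% of their change in bond order on average. Regarding the position, the blind forecast that the transition state would be early holds: the saddle point is early.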